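`C[C@H:6]1[O:9][CH:1]=[C:2]1c1cccnc1`

One bond has to be broken outright, O9-C6, and no new bond has to be made between atoms that are apart. Three other bonds change their order in the same step: O9-C1 rises to a double bond, C2-C6 rises to a double bond, and C1-C2 drops to a single bond.

The starting material is `C[C@H:6]1[O:9][CH:1]=[C:2]1c1cccnc1`. It is a ring of four atoms, three carbons and one oxygen, with one double bond in the ring and one stereocentre. Going round the ring, the oxygen O9 is joined to C1 and to C6. C1 carries one hydrogen and is double-bonded to C2. C2 carries a pyridine ring and is joined to C6. C6 is the stereocentre, and it carries a methyl group and one hydrogen. The pyridine ring is attached through a ring carbon that is separated from the ring nitrogen by one carbon. This ring nitrogen stands outside the set of reacting atoms.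

The product is `C/[CH:6]=[C:2](/c1cccnc1)[CH:1]=[O:9]`, an open-chain unsaturated aldehyde and an isomer of the starting material. No hydrogen moves. C1 keeps its hydrogen and, with O9, now makes up the aldehyde group. C2 holds that aldehyde group and the pyridine ring, and it is double-bonded to C6. C6 keeps the methyl group and its hydrogen, and it is no longer a stereocentre. The new double bond has a defined geometry as drawn: the methyl group stands on the same side as the aldehyde group, and the hydrogen on C6 stands on the same side as the pyridine ring.

This reaction's class has a card, which rests on 30 reactions of our own computing; each is, as drawn, a four-electron ring opening of a 2H-oxete, and has a path that joins its two ends; all of them are computed here along the path that forms the new stereogenic double bond in the (Z) form, and have an aryl or hetaryl group as their varied group. A barrier counts from the minimum at the reactant end of the path; all energies are electronic, at ωB97M-V/def2-TZVP//B3LYP-D3(BJ)/def2-SVP in the gas phase. Eight of ten barriers of the card lie between 26.4 kcal/mol and 31.3 kcal/mol; the median is 29.4 kcal/mol. How far such an estimate carries, the members show: left out in turn and given the median of the others, they are missed by 1.8 kcal/mol on the mean; for 53% of them the estimate lies within two kcal/mol. For this reaction the estimate, the median of the other members, is 29.3 kcal/mol. Computed for this reaction itself, the barrier is 31.5 kcal/mol. This barrier lies over the upper end of the span in which eight of ten of the card's barriers lie. The estimate came out 2.2 kcal/mol too low, a miss about as large as the card's mean error of 1.8 kcal/mol. At the saddle point, O9-C6 measures 2.04 Å to 2.08 Å in eight of ten of the card's reactions, 2.06 Å by the card's estimate and 2.05 Å in the calculation. By how far its bonds have changed, this is a central transition state.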